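`Fc1cccc([C:1]#[N+:2][O-:9])c1.CO[C:6]#[CH:4]>>CO[c:6]1[c:1](-c2cccc(F)c2)[n:2][o:9][cH:4]1`

`Fc1cccc([C:1]#[N+:2][O-:9])c1.FC(F)(F)[C:6]#[CH:4]>>Fc1cccc(-[c:1]2[n:2][o:9][cH:4][c:6]2C(F)(F)F)c1`

The two reactions drawn here belong to one class: read from left to right, each is a 1,3-dipolar cycloaddition of a nitrile oxide to an alkyne.

Common to the methoxy member and the trifluoromethyl member is the nitrile oxide `[O-:9][N+:2]#[C:1]c1cccc(F)c1`. Its reacting chain runs over three atoms: C1 is triply bonded to N2, N2 is singly bonded to O9, N2 bears a formal positive charge and O9 a formal negative charge. C1 also carries a benzene ring with a fluorine atom meta to C1, and this ring stands outside the bond changes as drawn. The partner in each member is a terminal alkyne, with a triple bond between C6 and C4 and a hydrogen atom on C4. Two new bonds close the ring: C1-C6 forms between the carbon of the nitrile oxide and the substituted alkyne carbon, and O9-C4 forms between the oxygen and the alkyne carbon that bears hydrogen. No bond breaks as drawn: C1-N2 and C6-C4, triple bonds in the reactants, stand in the products as bonds of the ring. The one group that is changed stands directly on C6, an atom that takes up a new bond. It is a methoxy group, attached through its oxygen, in the methoxy member, and a trifluoromethyl group, attached through its carbon, in the trifluoromethyl member. Each product is an isoxazole, a five-membered ring running through C1, N2, O9, C4 and C6, with the fluorophenyl ring on C1, hydrogen on C4 and the changed group on C6.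

No lower barrier is named where the two lie within 1.0 kcal/mol; all barriers here are electronic energies from one level, B3LYP-D3(BJ)/def2-SVP; the geometries come from the gas phase for both media; the two barriers have the same kind of zero: the separated molecules.

The barriers in the gas phase are 11.1 kcal/mol for the methoxy member and 7.2 kcal/mol for the trifluoromethyl member; between the two lies a gap of 3.9 kcal/mol, the trifluoromethyl member being the lower.

In a conductor-like polarizable continuum model of acetonitrile the barrier is 14.0 kcal/mol for the methoxy member and 9.2 kcal/mol for the trifluoromethyl member; the gap is 4.8 kcal/mol, and the lower barrier is the trifluoromethyl member's.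

With the change of medium the methoxy member's barrier moves by +2.9 kcal/mol and the trifluoromethyl member's by +2.0 kcal/mol; with its sign, as the trifluoromethyl member's barrier less the methoxy member's, the gap reads -3.9 kcal/mol and then -4.8 kcal/mol: a move of 0.9 kcal/mol.

Across 182 counted pairs of 139 reactions in this class, a barrier's move has a median size of 2.0 kcal/mol, a gap's move one of 0.3 kcal/mol, and eight of ten gaps move by no more than 0.9 kcal/mol; of the 99 pairs whose gap is called in the gas phase, the order in the conductor-like model of acetonitrile is the same in 86, the reverse in none and too close to call in 13; this pair is one of those counted.

For a further pair of this class, the gap in the gas phase stands for the gap in the conductor-like model of acetonitrile, give or take 0.9 kcal/mol in eight cases of ten; the barriers themselves move at least twice as far: 2.0 kcal/mol in the median against 0.3 kcal/mol; these numbers are on the change of medium alone, not on how true the continuum model is.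

Worked on this pair: a move of 0.9 kcal/mol, within the allowance of 0.9 kcal/mol; the order of the two holds, with the trifluoromethyl member the lower in the gas phase as in the conductor-like model of acetonitrile.

How often such an estimate holds was counted on some computed cases of the class; for further cases it may hold less often.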